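Groups first, straight from the drawing: `CC[C:1]#[N+:2][CH-:6]/[C:4](C)=[N:7]/c1cccnc1>>CC[c:1]1[n:2][cH:6][c:4](C)[n:7]1-c1cccnc1`. As drawn, from left to right, this step is a ring closure of a C-imidoyl nitrile ylide to an imidazole.

C1 carries an ethyl group and N7 carries a pyridyl group. C4, the carbon next to N7, carries a methyl group, and C6 carries one hydrogen. Note to self: those four atoms and N2 are the ones to keep an eye on, and the labels make the chain easy to trace.

The left side is one open-chain molecule with two formal charges. Its chain runs C1, N2, C6, C4, N7. C1 is triple-bonded to N2, N2 holds the formal plus charge, C6 holds the formal minus charge, and C4 is double-bonded to N7. The right side is also one molecule, an imidazole: a five-membered ring with two nitrogens and no formal charge.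

One bond is new on the product side: C1-N7, which closes the ring. No bond is gone. C1 and N7 each go from two bonded neighbours on the left to three on the right. The rest is a reshuffling of bond orders in the drawing. C1-N2 is a triple bond on the left and a double bond in the ring, drawn with localised bonds. C4-N7 drops to a single bond. C6-C4 rises to a double bond.

Geometries, harmonic frequencies and energies are all computed at B3LYP-D3(BJ)/def2-SVP in the gas phase; the class is one in which one molecule becomes another; the two reaction energies told here are taken between the reactant and the product, each at its lowest located minimum, as the product side's energy less the reactant side's; for the free energies every species is an ideal gas at 1 atm and 298.15 K; the entropy term is minus the temperature times the change of entropy, product side less reactant side, a plus sign for entropy lost. A correction of +4.4 kcal/mol leads from this step's reaction energy of -54.6 kcal/mol in electronic energy to -50.2 kcal/mol in free energy. This correction is made of +1.8 kcal/mol in zero-point energy and thermal enthalpy and +2.6 kcal/mol in the entropy term. Over all 17,607 computed steps in which one molecule becomes another, whatever their class, none larger than 26 non-hydrogen atoms, +0.1 kcal/mol is the median correction, and from -1.6 kcal/mol to +3.1 kcal/mol lie four in five; where no class is known, the rule by the count of molecules adds nothing to the electronic reaction energy; keep a margin of 3.0 kcal/mol. For the 77 steps counted in this class alone the correction has a median of +4.9 kcal/mol and spans +3.8 kcal/mol to +5.8 kcal/mol in four cases of five; this step's own correction lies inside that range. The class's own rule puts the reaction energy in free energy of a further step of the class at its electronic reaction energy plus 4.9 kcal/mol, margin 1.1 kcal/mol, the greatest distance from the median inside that range; at least four in five of the counted steps lie within it; both margins are on the correction between the two kinds of energy, neither on the level's own error. On this step the rule by the count of molecules adds nothing: -54.6 kcal/mol against -50.2 kcal/mol computed, 4.4 kcal/mol apart, outside the count's margin of 3.0 kcal/mol. By the class's rule the estimate is -54.6 kcal/mol plus 4.9 kcal/mol, or -49.7 kcal/mol: a gap of 0.5 kcal/mol to the computed -50.2 kcal/mol, inside that rule's margin of 1.1 kcal/mol; of the two the class's rule lands nearer. B3LYP-D3(BJ)/def2-SVP puts this step's electronic reaction energy too high: on the same geometries ωB97M-V/def2-TZVP gives -62.3 kcal/mol.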